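`COc1ccc(-c2cc[c:3]([N:9]=[N+:4]=[N-:7])[n:8]c2)cc1`

The azide group sits on C3 of a pyridine ring, attached through N9, and C3 is bonded directly to the ring nitrogen N8. The methoxyphenyl group stands on the ring carbon para to C3, away from the reacting atoms. The step as drawn is `COc1ccc(-c2cc[c:3]([N:9]=[N+:4]=[N-:7])[n:8]c2)cc1>>COc1ccc(-c2cc[c:3]3[n:9][n:4][n:7][n:8]3c2)cc1`. As drawn, from left to right, this step is an azide-tetrazole ring closure. The new bond is N8-N7, which closes a ring through C3, N9 and N4. The product holds a five-membered ring fused to the pyridine ring.

From the structures the forecaster pictured N7 swinging in toward N8 once the azide had bent and rotated. The forecaster reasoned that the lone pair on N8 would engage the azide terminus. The forecaster expected the methoxyphenyl group to make N8 a better donor and to lower the barrier somewhat. The attack should be nearly ideal in its geometry once the azide had rotated. Disrupting the cumulated pi system of the azide should still cost energy. The forecaster thought the main work would be reorganising pi electrons, so the forming bond should still be long at the transition state.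

How far apart do the two nitrogens stand at the saddle point? The optimised structure has N8-N7 at 1.98 Å at the transition state, and the path ends with N8-N7 at 1.35 Å at the product end of the path. The blind forecast of 2.00 Å for N8-N7 at the transition state was 0.02 Å too long, which counts as a hit. To follow the electrons, note that the charges are IAO charges and the bond orders are of Wiberg's kind, in the IAO basis, at B3LYP-D3(BJ)/def2-SVP. The saddle point carries an N8-N7 bond order of 0.45 at the transition state, beside a C3-N9 bond order of 1.18 and an N4-N7 bond order of 2.08. N8-N7 has made 37% of its change in bond order, and the transition state is early. Along the path the bonds change in one stage.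

How high is the barrier? For the energies that come next, energies are given in electronic energy at ωB97M-V/def2-TZVP//B3LYP-D3(BJ)/def2-SVP in the gas phase, unless something else is named, and a barrier is counted from the reactant at its lowest located minimum. The calculation gives a 20.0 kcal/mol barrier in electronic energy above the reactant at its lowest located minimum at ωB97M-V/def2-TZVP//B3LYP-D3(BJ)/def2-SVP in the gas phase. On this height, the blind forecast of 22.0 kcal/mol for the barrier in electronic energy above the reactant at its lowest located minimum at ωB97M-V/def2-TZVP//B3LYP-D3(BJ)/def2-SVP in the gas phase was 2.0 kcal/mol too high, which counts as a hit. Where does the step end? It comes out with a reaction energy in electronic energy between the separate, relaxed molecules of the two sides at ωB97M-V/def2-TZVP//B3LYP-D3(BJ)/def2-SVP in the gas phase that comes to -4.7 kcal/mol.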